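`C[C:7](C(N)[CH:5]=[O:6])([OH:4])[C:2](=O)O`

Notes to self, one step, read off the drawing. C7 bears four groups: a methyl group, the hydroxyl oxygen O4 with its hydrogen H4, the carboxylic acid carbon C2, and a carbon that carries an amino group. That amino-bearing carbon is also bonded to C5, an aldehyde carbon with its double bond to O6. As drawn: `C[C:7](C(N)[CH:5]=[O:6])([OH:4])[C:2](=O)O>>C[C:7](C(N)[CH:5]([OH:6])[C:2](=O)O)=[O:4]`. This step is classed by the bonds that change in it: a carbon-carbon bond forms, a hydrogen-oxygen bond forms, a carbon-carbon bond breaks, a hydrogen-oxygen bond breaks, a carbon-oxygen single bond becomes a double bond and a carbon-oxygen double bond becomes a single bond; the other members are steps that start from one molecule, taken from two public data sets and computed anew, that share this pattern. Membership goes by the changing bonds and by which of them share an atom, not by what else the molecule bears; the largest member has 10 non-hydrogen atoms.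

The reactant, `C[C:7]([OH:4])([C:2](=O)O)C(N)[CH:5]=[O:6]`, is an open chain: an amino aldehyde with a tertiary alcohol and a carboxylic acid group on one carbon, C7. C2 and C5 share no bond in the reactant; the path between them as drawn runs through C7 and the amino-bearing carbon. On the C7 side, C2-C7 breaks, O4-H4 breaks, and C7-O4 rises to a double bond. On the C5 side, C5-C2 forms, O6-H4 forms, and C5-O6 drops to a single bond. At the saddle point the reacting atoms C2, C5, O6, H4, O4 and C7 form a ring of six atoms. In the product, `C[C:7](=[O:4])C(N)[CH:5]([OH:6])[C:2](=O)O`, C7 is a ketone carbon bearing the methyl group, and C5 is an alcohol carbon bearing the carboxylic acid group, with the former H4 on O6. The amino group now stands on a carbon flanked by that ketone carbon and that alcohol carbon.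

Both barriers count from the minimum at the reactant end of the path, at B3LYP-D3(BJ)/def2-SVP, with geometries and harmonic frequencies of that level, as an ideal gas at 298.15 K and 1 atm; in this class one molecule passes through the saddle point. To the electronic barrier are added the changes in zero-point energy and thermal enthalpy and the entropy term, which is minus the temperature times the change in entropy. This step's barrier is 52.4 kcal/mol in electronic energy and 50.9 kcal/mol in free energy: a correction of -1.5 kcal/mol. -2.6 kcal/mol is the median correction over 162 of the class's steps, and -4.0 kcal/mol to -1.5 kcal/mol holds four in five of them; the step told here lies at the upper end of that range. Taking 2.6 kcal/mol off the electronic barrier of each of these steps gave the one in free energy to within 1.4 kcal/mol in at least four cases in five: the margin to keep. Here: 52.4 kcal/mol less 2.6 kcal/mol leaves 49.8 kcal/mol, against 50.9 kcal/mol computed: 1.1 kcal/mol apart, inside the margin.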